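Student: I have seen several barriers quoted for one and the same saddle point, so which number is the barrier?

Tutor: Let us start with the drawing itself, and then take the numbers one at a time: `[CH:9]#[N+:1][O-:3].FC(F)(F)Oc1ccc([C:8]#[N:6])cc1>>FC(F)(F)Oc1ccc(-[c:8]2[o:3][n:1][cH:9][n:6]2)cc1`. In the second molecule, C8 is the cyano carbon. It carries a benzene ring, and para to C8 on that ring stands a trifluoromethoxy group. N6 is the cyano nitrogen, and it carries no other group. In the first molecule, C9 bears only a hydrogen, N1 holds the formal positive charge, and O3, bonded to N1, holds the formal negative charge. Two bonds form, C9-N6 and O3-C8. The product contains a ring of five atoms, running C8, O3, N1, C9, N6.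

As drawn, from left to right, this step is a 1,3-dipolar cycloaddition of a nitrile oxide to a nitrile.

Three questions are open now. How high does the saddle point stand above the two separated molecules? How does that figure move when we change the kind of energy? How does it move when the same geometries are treated at other levels?

We need a convention before any number means anything: the level is ωB97M-V/def2-TZVP//B3LYP-D3(BJ)/def2-SVP in the gas phase and the energies are given in electronic energy, unless something else is named; a barrier is counted from the separated molecules. On that footing, the calculation arrives at a 15.5 kcal/mol barrier in electronic energy above the separated molecules at ωB97M-V/def2-TZVP//B3LYP-D3(BJ)/def2-SVP in the gas phase.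

Now we walk through the kinds of energy, keeping the saddle point and the level as they are. Zero-point energy is the vibrational energy that a molecule keeps even in its ground state. With that term included, the figure is a 16.7 kcal/mol barrier in electronic energy with zero-point energy above the separated molecules at ωB97M-V/def2-TZVP//B3LYP-D3(BJ)/def2-SVP in the gas phase. Next comes a 15.9 kcal/mol barrier in enthalpy above the separated molecules at ωB97M-V/def2-TZVP//B3LYP-D3(BJ)/def2-SVP in the gas phase. The step to free energy, with harmonic vibrations, gives a 27.6 kcal/mol barrier in free energy (harmonic, 1 atm) above the separated molecules at ωB97M-V/def2-TZVP//B3LYP-D3(BJ)/def2-SVP in the gas phase. A different treatment of the low modes gives a 28.2 kcal/mol barrier in free energy (low modes after Grimme, 1 atm) above the separated molecules at ωB97M-V/def2-TZVP//B3LYP-D3(BJ)/def2-SVP in the gas phase. The standard state is the remaining choice. The harmonic treatment then gives a 25.7 kcal/mol barrier in free energy (harmonic, 1 M) above the separated molecules at ωB97M-V/def2-TZVP//B3LYP-D3(BJ)/def2-SVP in the gas phase. The low-mode treatment gives a 26.3 kcal/mol barrier in free energy (low modes after Grimme, 1 M) above the separated molecules at ωB97M-V/def2-TZVP//B3LYP-D3(BJ)/def2-SVP in the gas phase.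

Let us return to electronic energy and keep the geometries fixed, changing only the level of the energy calculation. The barrier in electronic energy above the separated molecules in the gas phase, always with the saddle point and the minima on both sides as optimised at B3LYP-D3(BJ)/def2-SVP, comes to 11.8 kcal/mol at B3LYP-D3(BJ)/def2-SVP, 14.4 kcal/mol at B3LYP/6-31G(d), 14.1 kcal/mol at B3LYP-D3(BJ)/def2-TZVP, 17.9 kcal/mol at ωB97X-D/def2-TZVP and 15.5 kcal/mol at ωB97M-V/def2-TZVP. Each level can also be set against the level of the geometry itself. For the first comparison, going from B3LYP-D3(BJ)/def2-SVP to B3LYP/6-31G(d)//B3LYP-D3(BJ)/def2-SVP, in electronic energy in the gas phase, raises the barrier, counted from the separated molecules, by 2.6 kcal/mol. In the second, going from B3LYP-D3(BJ)/def2-SVP to B3LYP-D3(BJ)/def2-TZVP//B3LYP-D3(BJ)/def2-SVP, in electronic energy in the gas phase, raises the barrier, counted from the separated molecules, by 2.3 kcal/mol. In the third, going from B3LYP-D3(BJ)/def2-SVP to ωB97X-D/def2-TZVP//B3LYP-D3(BJ)/def2-SVP, in electronic energy in the gas phase, raises the barrier, counted from the separated molecules, by 6.1 kcal/mol.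

Finally, we can look at where the step leads. The step has a -50.7 kcal/mol reaction energy in electronic energy between the minima at the two ends of the path at B3LYP-D3(BJ)/def2-SVP in the gas phase. It also has a -55.7 kcal/mol reaction energy in electronic energy between the minima at the two ends of the path at ωB97M-V/def2-TZVP//B3LYP-D3(BJ)/def2-SVP in the gas phase.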